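The bonds that have to be made in `Fc1ccc([C:4]#[N+:2][CH2-:9])cc1.c1coc(C[C:6]#[CH:8])n1>>Fc1ccc([C:4]2=[N:2][CH2:9][C:6](Cc3ncco3)=[CH:8]2)cc1` are C4-C8 and C9-C6. The step drawn here, read from left to right, is a 1,3-dipolar cycloaddition of a nitrile ylide to an alkyne. The nitrile ylide on the left is built on a chain of three atoms: C4, N2 and C9. C4 carries a phenyl ring with a fluorine para to it, and a triple bond joins C4 to N2. N2 bears the formal positive charge, and its other neighbour, C9, is a methylene end that bears the formal negative charge. The alkyne on the left has its triple bond between C8 and C6. C8 is the terminal carbon and carries one hydrogen. C6 carries a methylene linker, and that linker leads to an oxazole ring, attached at the ring carbon between oxygen and nitrogen. On the right stands one neutral molecule, with a new five-membered ring made up of C4, N2, C9, C6 and C8. The new bond C4-C8 joins the aryl-bearing carbon of the ylide to the terminal carbon of the alkyne. The new bond C9-C6 joins the methylene end of the ylide to the alkyne carbon that carries the linker. As drawn, no pair of atoms comes apart in this step. The carbon-nitrogen triple bond of the ylide is a double bond in the ring, and C8-C6 is drawn there as a double bond too. The formal charges of N2 and C9 are gone from the product. One set of geometries, optimised at B3LYP-D3(BJ)/def2-SVP, serves both levels; electronic energies in the gas phase are used throughout; a reaction energy is the difference between the separate, relaxed molecules of the two sides. This step's reaction energy is -92.8 kcal/mol at M06-2X/def2-TZVP and -97.6 kcal/mol at ωB97M-V/def2-TZVP; the shift is -4.8 kcal/mol. Among the 296 steps counted for this class, the shift has its median at -4.8 kcal/mol; -5.7 kcal/mol to -4.2 kcal/mol holds eight of ten; among those counted, this step lies inside that span. For a further step of this class, take 4.8 kcal/mol off its reaction energy at M06-2X/def2-TZVP to estimate the one at ωB97M-V/def2-TZVP, usually to within 0.9 kcal/mol, as far as that span reaches from the median; the margin tells how well the one level can stand in for the other in this class, not how accurate either is. On this step -92.8 kcal/mol less 4.8 kcal/mol gives -97.6 kcal/mol, which is the value computed at ωB97M-V/def2-TZVP to the tenth.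

How often such an estimate holds was counted on some computed cases of the class; for further cases it may hold less often.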